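In `C1OC12C[O:1][CH2:6]2>>C1O[C@@]12C[O+:1]=[C-:6]2.[H][H]` the reacting carbon C6 carries two hydrogens, H6a and H6b, and is bonded to O1 on one side and to a spiro carbon on the other. The steps classed with this one are steps that start from one molecule, taken from two public data sets and computed anew; they share one pattern of bonds with it: a hydrogen-hydrogen bond forms, two carbon-hydrogen bonds break and a carbon-oxygen single bond becomes a double bond. The sorting looks at the changing bonds and at which of them share an atom, at nothing beyond in the molecule; the members hold up to 8 non-hydrogen atoms. The reactant `[CH2:6]1[O:1]CC12CO2` is a spiro compound: two saturated rings share that one carbon atom. The four-membered ring holds the spiro carbon, a methylene group, O1 and C6. The three-membered ring holds the spiro carbon, a second oxygen and a further methylene group, and that second oxygen is therefore bonded to the carbon next to C6. O1 has two single bonds, one to C6 and one to the methylene group of its ring, and it bears no formal charge in the reactant. C6-H6a and C6-H6b break, and H6a-H6b forms, giving the second product, the hydrogen molecule `[H][H]`. At the saddle point C6, H6a and H6b form a ring of three atoms, and O1 lies outside it. New in `[C-:6]1=[O+:1]C[C@]12CO2` is the double bond between the two remaining reacting atoms: O1-C6 rises to a double bond, O1 bears a formal positive charge, and C6 bears a formal negative charge and no hydrogen. The two barriers told here count from the minimum at the reactant end of the path; in this class one molecule passes through the saddle point; all at B3LYP-D3(BJ)/def2-SVP, geometries and harmonic frequencies too, as an ideal gas at 298.15 K and 1 atm. A Gibbs free energy of activation adds to the electronic barrier the changes in zero-point energy, thermal enthalpy and, times minus the temperature, entropy. This step has an electronic barrier of 88.9 kcal/mol; in free energy it stands at 82.4 kcal/mol: a correction of -6.5 kcal/mol. Taken alone the entropy term amounts to -0.1 kcal/mol; with one molecule, translation is kept and rotation nearly so, and what changes is vibration. Over 64 counted steps of the class: a median correction of -6.5 kcal/mol, -7.2 kcal/mol to -6.1 kcal/mol for four in five; this step's correction lies inside that range. To estimate a further step of this class, take 6.5 kcal/mol off its electronic barrier and expect to be within 0.7 kcal/mol, as for at least four in five counted steps. 88.9 kcal/mol less 6.5 kcal/mol leaves 82.4 kcal/mol; computed: 82.4 kcal/mol; the gap, 0.0 kcal/mol, lies inside the margin.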